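Take the first reaction, `C=N[CH-:3][NH+:8]=[CH2:6].C[CH3:10]>>C=N[CH2:3][NH:8][CH2:6][CH2:10]C`, beside the second reaction, `C=[CH:7][OH:13].N/[CH:11]=[CH:4]\O>>C=[CH:7][CH:4](O)[CH:11](N)[OH:13]`.

Which barrier stands higher, the one for ethane adding a carbon and a hydrogen across the charged nitrogen chain, or the one for vinyl alcohol handing its hydroxyl group to the amino alkene, and how wide is the gap between them in electronic energy and in free energy?

The first reaction starts from a chain of five heavy atoms. A methylene end is double bonded to a nitrogen, that nitrogen is bonded to the carbon C3, C3 is bonded to N8, and N8 is double bonded to the methylene carbon C6. The drawing puts a formal negative charge on C3 and a formal positive charge on N8, and the chain as a whole is neutral. Its partner is ethane, which bears no functional group. One of the ethane carbons is labelled C10, and one of the hydrogens on it is named H10.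

Four bonds change at these named atoms. C10-H10 breaks. C3-H10 forms, and C3 becomes a methylene group between the two nitrogens. C6-C10 forms. C6-N8 drops to a single bond.

The product of that change is a neutral open chain with no formal charges. N8 keeps its hydrogen and is now a secondary amine nitrogen. C6 and the two ethane carbons make up a propyl group on N8. The methylene end and its double bond to nitrogen stand unchanged at the other end of the chain.

The second reaction starts from vinyl alcohol, a two-carbon alkene with the hydroxyl oxygen O13 on C7. Its partner is another two-carbon alkene, with an amino group on C11 and a hydroxyl group on C4, both groups drawn on one side of the double bond.

Here too four bonds change. C7-O13 breaks. C11-O13 forms. C4-C7 forms. C4-C11 drops to a single bond. The reacting atoms form a ring of four atoms at the transition state: C4, C7, O13 and C11.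

The product is again an open chain. O13 keeps its hydrogen and now sits on C11, which carries the amino group as well. C4 keeps its hydroxyl group and now bears a vinyl group. C4 and C11 have both gone from alkene carbons to saturated carbons. C7 remains an alkene carbon, with carbon in place of oxygen as its substituent, and its double bond to the methylene end stands unchanged.

Read side by side, the two drawings share a tally of changes. In each, two bonds form, one bond breaks and one double bond drops to a single bond. Each reaction makes one new carbon-carbon bond, and each product has no ring.

The drawings also part in several places. The starting chain of the first reaction has formal charges, and the second reaction has none on either side. Ethane brings no heteroatom, while the alkenes of the second reaction bring oxygen and nitrogen. The second new bond ends at hydrogen in the first reaction and at oxygen in the second.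

With a hydrogen passing between carbons in the ethane drawing and a hydroxyl group passing between carbons in the vinyl alcohol drawing, one or more of the bonds that form or break in the first reaction end at a hydrogen atom, in the second reaction none does; both start from two molecules and end as one; the two are paired because their electronic barriers lie within 5.0 kcal/mol, their heavy atoms within three, they share no molecule and are not of one class.

All barriers here stand at ωB97M-V/def2-TZVP on geometries from B3LYP-D3(BJ)/def2-SVP in the gas phase; each barrier is counted from the separated molecules. Zero-point and thermal terms come from a frequency calculation at B3LYP-D3(BJ)/def2-SVP, at 298.15 K.

The barrier of the first reaction, kind by kind, in kcal/mol: 45.6 (electronic energy), 44.6 (with zero-point energy), 43.9 (enthalpy), 54.4 (free energy, harmonic, 1 atm), 53.0 (free energy, low modes after Grimme, 1 M).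

The second reaction's barrier in kcal/mol: electronic energy 48.9; with zero-point energy 49.1; enthalpy 48.3; free energy (harmonic, 1 atm) 61.5; free energy (low modes after Grimme, 1 M) 59.7.

At 298.15 K a move of the standard state from 1 atm to 1 M takes 1.9 kcal/mol (RT ln 24.46) off both free-energy barriers: two molecules become one saddle point in each reaction. Apart from the standard state, the last step moves the first reaction's barrier by +0.5 and the second's by +0.1 kcal/mol: the low modes' treatment after Grimme.

The second reaction's barrier is the higher in both: by 3.3 kcal/mol in electronic energy and by 6.7 kcal/mol in free energy (low modes after Grimme, 1 M), a gap wider by 3.4 kcal/mol. Step by step, the first reaction's barrier less the second's changes by -1.2 with zero-point energy, by +0.1 on the way to enthalpy, by -2.7 on the way to free energy and by +0.4 kcal/mol in the last step; a plus raises the first reaction's barrier against the second's. Of the four steps the step to free energy moves the gap most; in 42 of every 100 pairs of this kind (a hydrogen at the changing bonds in one reaction alone; both from two molecules to one) chosen as this one is, computed alike, in which one step leads at all, the same step leads. Going from enthalpy to free energy (harmonic, 1 atm) moves the second reaction's barrier by +13.2 and the first reaction's by +10.5 kcal/mol: the second reaction's step is the higher by 2.7 kcal/mol. The first reaction's step from enthalpy to free energy (harmonic, 1 atm), +10.5 kcal/mol, by its parts: +10.5 from translation, +3.8 from rotation, -3.8 kcal/mol from vibrations. The second reaction: translation +10.6, rotation +5.3, vibrations -2.7 kcal/mol: together the step of +13.2 kcal/mol from enthalpy to free energy (harmonic, 1 atm). 1.6 kcal/mol from the motion of whole molecules (translation and rotation) and, the same way, 1.1 kcal/mol from the vibrations make up the gap between the two steps; the larger of the two differences comes from the motion of whole molecules in 82 of 100 pairs of this kind in which this step leads. As in 67 of 100 pairs of this kind, the reaction with a hydrogen among the atoms whose bonds form or break has the lower zero-point step; this share is counted over all pairs of the kind, and asks only which zero-point step is the lower.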